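`C[C:8]([CH:3]=[CH2:4])=[CH2:6].c1csc([CH:5]=[O:7])c1>>C[C:8]1=[CH:3][CH2:4][C@H:5](c2cccs2)[O:7][CH2:6]1`

`N#C[C:8]([CH:3]=[CH2:4])=[CH2:6].c1csc([CH:5]=[O:7])c1>>N#C[C:8]1=[CH:3][CH2:4][C@H:5](c2cccs2)[O:7][CH2:6]1`

The two reactions drawn here belong to one class: read from left to right, each is a hetero-Diels-Alder reaction of a diene with a heterodienophile.

The methyl member and the cyano member start from the same aldehyde, a thiophene ring carrying a formyl group, with C5 as the carbonyl carbon and O7 as its oxygen. Each also has a four-carbon diene, with one double bond between C6 and C8 and the other between C3 and C4. In the methyl member this diene is isoprene; in the cyano member a cyano group replaces the methyl group. The bond changes are the same in both reactions. C4-C5 forms, tying one diene end to the carbonyl carbon, and C6-O7 forms, tying the other end to the carbonyl oxygen. No bond is lost outright. C5-O7 drops to a single bond, as do C4-C3 and C8-C6, and C3-C8 rises to a double bond. The group on C8 is the one thing that differs. C8 is an inner diene carbon, in neither new bond, and stands next to C6, which takes the new bond to oxygen. Each product is a six-membered dihydropyran ring of O7, C5, C4, C3, C8 and C6, with the thiophene ring on C5 and the changed group still on C8.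

Electronic energy and the level B3LYP-D3(BJ)/def2-SVP apply to every barrier here; gaps of 1.0 kcal/mol or less are left uncalled; the zero of both barriers is the separated molecules; no structure is optimised anew in the solvent model: the geometries are the gas-phase ones.

In the gas phase, the methyl member has a barrier of 24.0 kcal/mol and the cyano member one of 20.8 kcal/mol: the two lie 3.2 kcal/mol apart, and the cyano member has the lower barrier.

In a conductor-like polarizable continuum model of toluene one finds a barrier of 25.0 kcal/mol for the methyl member and of 21.2 kcal/mol for the cyano member: the cyano member has the lower barrier, by 3.8 kcal/mol.

The barriers move by +1.0 kcal/mol for the methyl member and by +0.4 kcal/mol for the cyano member between the gas phase and the conductor-like model of toluene; with its sign, as the cyano member's barrier less the methyl member's, the gap reads -3.2 kcal/mol and then -3.8 kcal/mol: a move of 0.6 kcal/mol.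

With 507 pairs of 515 reactions of this class counted, a gap moves by 0.3 kcal/mol in the median where a barrier moves by 0.5 kcal/mol (sizes alone), and by 0.7 kcal/mol or less in eight pairs of ten; of the 355 pairs whose gap is called in the gas phase, the order in the conductor-like model of toluene is the same in 337, the reverse in none and too close to call in 18; this pair is one of those counted.

Turning to a further pair of the class, the estimate of the gap in the conductor-like model of toluene is the gap in the gas phase, to within 0.7 kcal/mol in eight cases of ten; a single barrier moves further, though by less than twice as much: 0.5 kcal/mol in the median against 0.3 kcal/mol; these numbers leave aside how near the continuum model comes to the truth.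

With 0.6 kcal/mol, the move of this pair's gap lies within the allowance of 0.7 kcal/mol; the cyano member has the lower barrier in the gas phase and in the conductor-like model of toluene alike: the order holds.

How often such an estimate holds was counted on some computed cases of the class; for further cases it may hold less often.

The members are compared by their exo transition states, and the endo ones are left out.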